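`C[C:9]#[N+:5][O-:2].CC[C:7](C)=[S:1]>>CC[C@@:7]1(C)[O:2][N:5]=[C:9](C)[S:1]1`

`[CH:9]#[N+:5][O-:2].CC[C:7](C)=[S:1]>>CC[C@@:7]1(C)[O:2][N:5]=[CH:9][S:1]1`

The two reactions drawn here belong to one class: read from left to right, each is a 1,3-dipolar cycloaddition of a nitrile oxide to a thiocarbonyl group.

What stays the same in the methyl member and the hydrogen member is the thione: S1 is double-bonded to C7, which carries a methyl and an ethyl group. Its partner in each case is a nitrile oxide, the chain C9, N5, O2, with a triple bond C9-N5, a positive charge on N5 and a negative charge on O2. In both members two bonds form, C9-S1 and O2-C7, and no bond breaks. C9-N5 drops to a double bond and S1-C7 drops to a single bond. The one group that is changed stands on C9: a methyl group in the methyl member, a hydrogen atom in the hydrogen member. C9 is itself a reacting atom, one that gains the bond to S1. Each product is a five-membered ring running C7, O2, N5, C9, S1 and back to C7, drawn with one configuration at C7.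

No lower barrier is named where the two lie within 1.0 kcal/mol; each structure is the one optimised at B3LYP-D3(BJ)/def2-SVP, whatever the level of its energy; a barrier means, for both members, the height above the separated molecules; the numbers compared are electronic energies in the gas phase.

At M06-2X/def2-TZVP the barrier is 5.6 kcal/mol for the methyl member and 7.5 kcal/mol for the hydrogen member; between the two lies a gap of 1.9 kcal/mol, the methyl member being the lower.

The methyl member's barrier stands at 3.2 kcal/mol and the hydrogen member's at 5.7 kcal/mol at ωB97M-V/def2-TZVP: the two lie 2.5 kcal/mol apart, and the methyl member has the lower barrier.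

The change from M06-2X/def2-TZVP to ωB97M-V/def2-TZVP moves the methyl member's barrier by -2.4 kcal/mol and the hydrogen member's by -1.8 kcal/mol; the hydrogen member's barrier less the methyl member's makes a gap of +1.9 kcal/mol before the change and of +2.5 kcal/mol after, a move of 0.6 kcal/mol.

Over 50 counted pairs, made of 46 reactions of this class, the same change of level moves a barrier by 2.2 kcal/mol in the median and a pair's gap by 0.3 kcal/mol, sizes without sign; eight of ten gaps move by 0.7 kcal/mol or less; 31 of the pairs have a gap that is called at M06-2X/def2-TZVP: at ωB97M-V/def2-TZVP the order is kept in 31 of these, turned round in none and too close to call in none; the count holds this pair too.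

As for a further pair of this class, the estimate of the gap at ωB97M-V/def2-TZVP is the gap at M06-2X/def2-TZVP, to within 0.7 kcal/mol in eight cases of ten; the barriers themselves move at least twice as far: 2.2 kcal/mol in the median against 0.3 kcal/mol; these numbers leave aside how near either level comes to the truth.

This pair's gap moves by 0.6 kcal/mol, within the 0.7 kcal/mol that eight of ten keep; the pair's order holds: the methyl member has the lower barrier at M06-2X/def2-TZVP and at ωB97M-V/def2-TZVP.

How often such an estimate holds was counted on some computed cases of the class; for further cases it may hold less often.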